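I start with what the forecaster could see. It had the two drawn structures, the list of bonds that change, the level and the medium. It had no number of any kind. I work from the same drawings.

The reactant is `C=[C:1](O)[C:6](N)(O)[C-:3]=[NH2+:8]`. C3 is drawn with a negative formal charge and a double bond to N8, which carries the positive one. Next to C3 sits C6. C6 holds an amino group, a hydroxyl group, C3 and C1. C1 is one end of a terminal double bond and bears a hydroxyl group of its own. The product is `C=[C:1](O)/[C:3]([NH2:8])=[C:6](\N)O`. There C1 is attached to C3. So C1 moves from one carbon to its neighbour. C6-C1 breaks. C3-C1 forms. C3-N8 drops to a single bond. C6-C3 rises to a double bond. C1, C3 and C6 are the three reacting atoms, so the transition state is a ring of three atoms.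

Now the forecast. The forecaster reasoned that the amino group on C3 would steady the divalent carbon and should push the barrier up. It thought that the migrating group could bridge the two carbons through its double bond and should therefore move readily. The hydroxyl and amino groups on C6 were expected to help the departing bond let go. Weighing these, the forecaster expected a barrier between that of a plain alkyl shift and that of a sigmatropic rearrangement. The forecaster judged that the step should release much energy, since a divalent carbon would become an ordinary alkene carbon. From that release it inferred that the transition state should lie on the reactant side. The breaking bond was therefore expected to be stretched only a little, and the forming bond was expected to be still long.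

I turn to the geometry of the saddle point. The old bond starts with C6-C1 measuring 1.53 Å at the reactant end of the path. At the top the calculation gives lengths of 1.83 Å for C3-C1 and 1.83 Å for C6-C1 at the transition state. The new bond ends with C3-C1 measuring 1.45 Å at the product end of the path.

How far has each bond gone? One convention is needed: the charges are IAO charges and the bond orders are of Wiberg's kind, in the IAO basis, at B3LYP-D3(BJ)/def2-SVP. The calculation gives a C3-C1 bond order of 0.52 at the transition state and a C6-C1 bond order of 0.49. In terms of progress, on average the two forming and breaking bonds stand at 47% of their change in bond order. As for the course of the shift, along the path C6-C1 and C3-C1 change together, and the path has a single stage.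

Now the energies. The convention: unless something else is named, an energy here is an electronic energy at M06-2X/def2-TZVP on geometries from B3LYP-D3(BJ)/def2-SVP in the gas phase, and a barrier is counted from the minimum at the reactant end of the path. For the climb the calculation gives a barrier of 28.0 kcal/mol in electronic energy above the minimum at the reactant end of the path at M06-2X/def2-TZVP//B3LYP-D3(BJ)/def2-SVP in the gas phase. For the whole step it gives a reaction energy of -43.6 kcal/mol in electronic energy between the minima at the two ends of the path at M06-2X/def2-TZVP//B3LYP-D3(BJ)/def2-SVP in the gas phase.

Now I go through the guesses one by one. On the height: the blind forecast of 15.0 kcal/mol for the barrier in electronic energy above the minimum at the reactant end of the path at M06-2X/def2-TZVP//B3LYP-D3(BJ)/def2-SVP in the gas phase came out 13.0 kcal/mol too low. On the new bond: the blind forecast of 2.10 Å for C3-C1 at the transition state came out 0.27 Å too long. On the old bond: the forecast of 1.80 Å for C6-C1 came out 0.03 Å too short, which counts as a hit. On the place of the saddle point along the path: the blind forecast that the transition state would be early does not hold: this is a central transition state.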